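Look at what stands on the substituted alkene carbon of the reactant, `C=[C:6]([N:1]=[C:3]=O)[C:2](=O)[OH:5]`. C6 carries three groups: a methylene end joined to it by a double bond, the nitrogen N1 of an isocyanate group, and C2, the carbon of a carboxylic acid group. What sits next to N1? C3, the isocyanate carbon, doubly bonded to N1 and to its own oxygen. C2 holds a carbonyl oxygen and the hydroxyl oxygen O5, and O5 holds the hydrogen H5. As drawn, N1 bears no hydrogen, and C6 and C3 are both bonded to N1 with no bond between them. The reaction as drawn runs `C=[C:6]([N:1]=[C:3]=O)[C:2](=O)[OH:5]>>O=[C:2]=[O:5].C=[C:6]1[C:3](=O)[NH:1]1`. A class means here the same pattern of bonds that form, break or change their order, between the same elements; its members are steps of two public data sets, computed anew.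

What has to change? Two bonds form and two break. Where does the hydrogen go? H5 passes from O5 to N1: O5-H5 breaks and N1-H5 forms. And the carbon skeleton? C2-C6 breaks, which parts the acid carbon from the alkene carbon, and C6-C3 forms in the same step. Two more bonds change their order. C2-O5 rises to a double bond, and N1-C3 drops to a single bond. At the saddle point the reacting atoms C6, C2, O5, H5, N1 and C3 form a ring of six atoms.

What comes out? The acid carbon leaves with both its oxygens as carbon dioxide, `O=[C:2]=[O:5]`. What is new in the other product, `C=[C:6]1[NH:1][C:3]1=O`? A three-membered ring of C6, C3 and N1, in which N1 now bears the former H5, C3 bears its oxygen as a ring carbonyl, and C6 bears the methylene end.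

Counted from the minimum at the reactant end of the path: electronic energies, gas phase, geometries from B3LYP-D3(BJ)/def2-SVP throughout. 83.5 kcal/mol at M06-2X/def2-TZVP, 84.4 kcal/mol at ωB97M-V/def2-TZVP: this step's barrier moves by +0.9 kcal/mol between the two. The 31 steps of its class computed alike show -0.4 kcal/mol in the median for that change, eight of ten between -1.3 kcal/mol and +0.8 kcal/mol: this step lies over the upper end of that span. Between M06-2X/def2-TZVP and ωB97M-V/def2-TZVP the class's median move is small, -0.4 kcal/mol: on a next step of this class computed alike it is the allowance that counts: 1.2 kcal/mol around the barrier at M06-2X/def2-TZVP with the median added, as in eight of ten or more of these steps. For this step the sum is 83.1 kcal/mol and the barrier at ωB97M-V/def2-TZVP 84.4 kcal/mol: 1.3 kcal/mol apart, outside the allowance; without the median added the miss is 0.9 kcal/mol; this step is itself among the 31 steps counted.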